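`Fc1c(F)c(F)c([S@:8](=[O:5])[S:6][CH:2]2CCCC2)c(F)c1F`

Note to self, worked through from the drawing. S8 is the atom to start from: it carries a pentafluorophenyl group, a double bond to O5 and a single bond to S6. S6 is bonded in turn to C2, a ring carbon of a cyclopentyl group, and C2 carries H2. The sulfur pair S6 and S8 thus links the oxygen at one end of the chain to the ring carbon and its hydrogen at the other.

The reaction as drawn: `Fc1c(F)c(F)c([S@:8](=[O:5])[S:6][CH:2]2CCCC2)c(F)c1F>>Fc1c(F)c(F)c([S:8][OH:5])c(F)c1F.C1CC[C:2](=[S:6])C1`

The step drawn here, read from left to right, is a syn elimination of a thiosulfinate over five centres, giving a thiocarbonyl compound and a sulfenic acid.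

Now the two sides of the arrow. H2 has moved from C2 to O5, and the one molecule has become two. One is `[OH:5][S:8]c1c(F)c(F)c(F)c(F)c1F`, in which S8 still holds the pentafluorophenyl group and S8-O5 drops to a single bond. The other is `[S:6]=[C:2]1CCCC1`, in which C2-S6 rises to a double bond. So one bond forms, H2-O5, and two break, H2-C2 and S6-S8. Walk the chain O5, S8, S6, C2, H2: the new bond joins its two ends, and the reacting atoms form a ring of five atoms at the transition state.

On to the path itself. By bond order is meant the Wiberg bond order in the IAO basis, by charge the IAO charge. The setting, unless another is named: electronic energy, B3LYP-D3(BJ)/def2-SVP, the gas phase, with a barrier measured from the minimum at the reactant end of the path.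

H2 is the atom to watch, with O5 on one side and C2 on the other, and S6-S8 beside them. At 25% of the stretch of the path in which the bonds change, the electronic energy at B3LYP-D3(BJ)/def2-SVP in the gas phase is 5.7 kcal/mol above the minimum at the reactant end of the path, with H2-O5 at 1.70 Å (bond order 0.11), H2-C2 at 1.12 Å (0.81), S6-S8 at 2.44 Å (0.62).

Where does the transition state lie? The transition state lies at 59% of the stretch of the path in which the bonds change. And how high is it? The calculation gives a barrier of 13.6 kcal/mol at B3LYP-D3(BJ)/def2-SVP in the gas phase, in electronic energy, above the minimum at the reactant end of the path. Beside it stands a barrier of 25.2 kcal/mol at ωB97M-V/def2-TZVP//B3LYP-D3(BJ)/def2-SVP in the gas phase, in electronic energy, above the minimum at the reactant end of the path.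

How far have H2-O5, H2-C2 and S6-S8 come at that saddle point? Early or late is judged here by the bond orders: on average the three forming and breaking bonds have come 50% of their way at the transition state (early under 40%, late over 60%), which makes it central; the place on the way, in per cent of the stretch, is a second measure. And how do the three compare with each other there? H2-O5, H2-C2 and S6-S8 are about equally far along at the transition state.

Do the bonds change together or one after the other? Along the path H2-O5 and S6-S8 change together. As for the profile, the path has a single stage.

Back to H2 and its two neighbours O5 and C2, and to S6-S8. At 97% of the stretch of the path in which the bonds change, the electronic energy at B3LYP-D3(BJ)/def2-SVP in the gas phase is 1.3 kcal/mol above the minimum at the reactant end of the path, with H2-O5 at 0.99 Å (bond order 0.79), H2-C2 at 1.93 Å (0.06), S6-S8 at 2.84 Å (0.11).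

From the point at 97% of that stretch the energy has 12.7 kcal/mol yet to fall to the minimum at the product end of the path. The calculation gives a -11.4 kcal/mol reaction energy at B3LYP-D3(BJ)/def2-SVP in the gas phase, in electronic energy, between the minima at the two ends of the path. A basis as small as def2-SVP describes oxidised sulfur poorly. This step's reaction energy is better taken from ωB97M-V/def2-TZVP, which on the same geometries gives -2.6 kcal/mol.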